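`[CH:1]#[CH:2].C1CO[BH:5]O1`

Notes to self on this one. Two bonds have to form, C1-B5 and C2-H5, and one has to break, B5-H5. The reaction as drawn: `[CH:1]#[CH:2].C1CO[BH:5]O1>>C1CO[B:5]([CH:1]=[CH2:2])O1`. As drawn, from left to right, this step is a hydroboration of an alkyne by a free monomeric borane, boron and hydrogen adding to one side over four centres.

Reactants, then. The left partner, `[CH:1]#[CH:2]`, is the bare alkyne: C1 and C2 each carry one hydrogen of their own and are joined by a triple bond. The other partner, `C1CO[BH:5]O1`, is a ring of five atoms: one boron, two oxygens and two carbons. The boron of that ring is B5, bonded to both ring oxygens and to H5, the hydrogen that has to move. On the right stands `C1CO[B:5]([CH:1]=[CH2:2])O1`. The ring is drawn the same there, with the same two oxygens on boron and the same two carbons. B5 has three bonds on both sides of the arrow: two to ring oxygens plus one more, to H5 on the left and to C1 on the right. C2 now carries two hydrogens, its own and the former H5, and C1 carries its own hydrogen and the boron. C1-C2 is drawn triple on the left and double on the right. So the atoms to keep in view are C1, C2, B5 and H5, and the rest of the drawing stays as it is.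

Conventions for these notes: unless something else is named, an energy here is an electronic energy at B3LYP-D3(BJ)/def2-SVP in the gas phase, and a barrier is counted from the complex of the two partners. Also, the charges are IAO charges and the bond orders are of Wiberg's kind, in the IAO basis.

On the path, the atoms to watch are C1 and B5, then C2 and H5. 4% into the stretch of the path in which the bonds change, the electronic energy at B3LYP-D3(BJ)/def2-SVP in the gas phase stands at 19.8 kcal/mol above the complex of the two partners; C1-B5 is 2.33 Å long (bond order 0.14), C2-H5 is 2.30 Å long (0.00), B5-H5 is 1.20 Å long (0.93).

Where does the transition state lie? The transition state comes at 49% of the stretch of the path in which the bonds change.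

How high does it stand? The calculation puts it at a 38.1 kcal/mol barrier in electronic energy above the complex of the two partners at B3LYP-D3(BJ)/def2-SVP in the gas phase. Beside it stands a 39.1 kcal/mol barrier in electronic energy above the complex of the two partners at ωB97M-V/def2-TZVP//B3LYP-D3(BJ)/def2-SVP in the gas phase.

How far have the three bonds got by then? The three forming and breaking bonds have made 34% of their change in bond order at the transition state, on average: by that measure (under 40% early, over 60% late) it is early; where it lies on the way, in per cent of the stretch, is another measure. Along the path the bonds change in one stage.

Back to C1-B5, C2-H5 and B5-H5 once more. 50% into the stretch of the path in which the bonds change, the electronic energy at B3LYP-D3(BJ)/def2-SVP in the gas phase stands at 38.0 kcal/mol above the complex of the two partners; C1-B5 is 1.77 Å long (bond order 0.54), C2-H5 is 1.66 Å long (0.20), B5-H5 is 1.28 Å long (0.63). At 50% of that stretch the path is not yet at its end: the energy there lies 88.2 kcal/mol above the minimum at the product end of the path. Across the step as a whole, the calculation finds a reaction energy of -50.2 kcal/mol in electronic energy between the minima at the two ends of the path at B3LYP-D3(BJ)/def2-SVP in the gas phase.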